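Start at the reactant end of the path, with every bond still as drawn. The molecule is `C[CH:3]([OH:4])[CH:2](C)C[N:6]=[O:5]`: a chain that carries a hydroxyl group on C3 and a nitroso group, N6 double-bonded to O5, one methylene away from C2. The products are acetaldehyde, `C[CH:3]=[O:4]`, and a ring of three atoms bearing a hydroxyl group on nitrogen, `C[CH:2]1C[N:6]1[OH:5]`.

Reading one side against the other gives the list of changes. C3-C2 breaks, which splits the carbon chain. O4-H4 breaks, and the hydrogen ends up on the nitroso oxygen, where O5-H4 forms. C2-N6 forms and closes the small ring. Alongside these, C3-O4 rises to a double bond, and N6-O5 drops to a single bond. The six named atoms can be traced round as a loop: H4, O4, C3, C2, N6, O5 and back to H4. In the transition state the reacting atoms form a ring of six atoms.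

That leaves several things open. Where do the atoms stand at the start of the stretch in which the bonds change, and what is the energy there? Where on that stretch is the top? Do the four bonds change in one go or in separate phases? How high is the climb?

Two conventions come before any number. For energies, barriers are counted from the minimum at the reactant end of the path; unless something else is named they are given in electronic energy, in the gas phase, at B3LYP-D3(BJ)/def2-SVP. For the bonds, the bond orders are of Wiberg's kind, in the IAO basis and the charges are IAO charges.

Look now at the carbon chain between C3 and C2, at the hydroxyl hydrogen, and at the gap between C2 and the nitroso nitrogen: at 2% of the stretch of the path in which the bonds change the electronic energy at B3LYP-D3(BJ)/def2-SVP in the gas phase is 24.5 kcal/mol above the minimum at the reactant end of the path, with C2-N6 at 2.24 Å (bond order 0.06), O5-H4 at 1.81 Å (0.06), C3-C2 at 1.78 Å (0.87), O4-H4 at 0.97 Å (0.80).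

The next thing to ask is where the saddle point sits. According to the calculation, the transition state lies at 58% of the stretch of the path in which the bonds change, and judged by how far the bond changes have come, the transition state is central.

How do the four bonds compare at that point? For the carbon skeleton, at the transition state, C3-C2 is further along than C2-N6. For the hydrogen and its two oxygen partners, at the transition state, O5-H4 and O4-H4 are about equally far along. Set against the chain cleavage, C3-C2 is further along than O4-H4 at the transition state.

As for phases, along the path the bonds change in one stage.

Now the height of the top. The path's own level yields a barrier of 52.1 kcal/mol in electronic energy above the minimum at the reactant end of the path at B3LYP-D3(BJ)/def2-SVP in the gas phase. A single-point energy on the same geometries gives a barrier of 61.2 kcal/mol in electronic energy above the minimum at the reactant end of the path at ωB97M-V/def2-TZVP//B3LYP-D3(BJ)/def2-SVP in the gas phase.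

What remains is the far end of the stretch. The things to look at there are the distance between the two fragments, the new hydroxyl group on nitrogen, and the closing bond of the small ring: at 100% of the stretch of the path in which the bonds change the electronic energy at B3LYP-D3(BJ)/def2-SVP in the gas phase is 28.0 kcal/mol above the minimum at the reactant end of the path, with C2-N6 at 1.66 Å (bond order 0.84), O5-H4 at 0.98 Å (0.75), C3-C2 at 2.68 Å (0.03), O4-H4 at 1.68 Å (0.11).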